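`O=[N+]([O-])c1cccc([C:1]2=[C:8](C(F)(F)F)[CH2:4][S:7](=O)(=O)[CH2:9]2)c1`

To find the bonds that have to be made and broken, you read the labels C4, S7 and C9 in this reaction: `O=[N+]([O-])c1cccc([C:1]2=[C:8](C(F)(F)F)[CH2:4][S:7](=O)(=O)[CH2:9]2)c1>>O=[N+]([O-])c1cccc([C:1]([C:8](C(F)(F)F)=[CH2:4])=[CH2:9])c1.O=[S:7]=O`. As drawn, from left to right, this step is a cheletropic loss of sulfur dioxide from a 3-sulfolene to a diene. What do you have on the left? One molecule, `O=[N+]([O-])c1cccc(C2=C(C(F)(F)F)CS(=O)(=O)C2)c1`, a five-membered cyclic sulfone with one double bond in its ring. And on the right? Two molecules: the open-chain diene `C=C(C(=C)C(F)(F)F)c1cccc([N+](=O)[O-])c1` and sulfur dioxide, `O=S=O`.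

Which bonds are gone? Two of them: C4-S7 breaks and C9-S7 breaks. That opens the ring, and S7 stands apart with its two oxygens as the sulfur dioxide.

Which bonds are new? Look for two atoms that are bonded on the right and unbonded on the left, and you find none among the heavy atoms. What you do find is a new placing of the double bonds. C8-C1, the ring double bond of the sulfone, drops to a single bond. C4-C8 rises to a double bond, and C1-C9 rises to a double bond. You can now trace C4, C8, C1 and C9 as one unbranched chain with a double bond at each end.

What sits at these carbons? C1 carries the meta-nitrophenyl group and C8 carries the trifluoromethyl group, one substituent on each inner carbon of the diene. C4 and C9 are methylene carbons in the ring and become the two methylene ends of the chain: C9 is the end on the side of the meta-nitrophenyl group, C4 the end on the side of the trifluoromethyl group.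

The geometries, the harmonic frequencies and the energies all come from one level, B3LYP-D3(BJ)/def2-SVP in the gas phase; both reaction energies are differences between the separate, relaxed molecules of the two sides, product side less reactant side; throughout this class one molecule becomes two; 298.15 K, every species an ideal gas at 1 atm. The correction of this step is -16.4 kcal/mol: its reaction energy is 7.2 kcal/mol in electronic energy and -9.2 kcal/mol in free energy. By itself the entropy term is -14.1 kcal/mol: each of the two products has translation and rotation of its own, where the one reactant had a single share; the remaining -2.3 kcal/mol of the correction comes from zero-point energy and thermal enthalpy. Class aside, over 8,144 computed steps in which one molecule becomes two, none larger than 24 non-hydrogen atoms, the middle one of the corrections is -15.1 kcal/mol; four in five stay between -17.1 kcal/mol and -13.3 kcal/mol; for a similar step of a class not counted here: take 15.1 kcal/mol off its electronic reaction energy; margin 2.0 kcal/mol. That margin comes from the steps counted, most of which lose a small molecule, and does not hold for every class: many steps that split a molecule take off about 18 kcal/mol. For the 493 steps counted in this class alone the correction has a median of -16.5 kcal/mol and spans -17.4 kcal/mol to -15.9 kcal/mol in four cases of five; this step's own correction lies inside that range. The finer rule puts the reaction energy in free energy of a further step of the class at its electronic reaction energy less 16.5 kcal/mol, margin 0.9 kcal/mol, as far as that range reaches from the median; it is the correction's spread that the margin measures: how accurate the reaction energy is at this level is another matter. Here the rule by the count of molecules yields -7.9 kcal/mol and the calculation -9.2 kcal/mol: a gap of 1.3 kcal/mol, inside that rule's margin of 2.0 kcal/mol. The class's rule on this step: 7.2 kcal/mol less 16.5 kcal/mol gives -9.3 kcal/mol, 0.1 kcal/mol from the computed -9.2 kcal/mol, inside the class's margin of 0.9 kcal/mol; on this step the class's rule is the closer of the two. This step's electronic reaction energy is better taken from ωB97M-V/def2-TZVP, which on the same geometries gives +15.7 kcal/mol.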